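How far can the median barrier of a class stand in for the barrier of one of its members? One case is taken through here, from its drawn structures to its calculated values.

What does the reactant look like? It is `N[c:3]1o[cH:2][cH:5][c:6]1N`, a ring of five atoms made of one oxygen and four carbons. C3 and C2 are the two carbons beside the oxygen. C3 and C6 bear an amino group apiece, while C2 and C5 carry a hydrogen.

What has become of it in the product `N[C:3]12O[CH:2]1[CH:5]=[C:6]2N`? C3-C2 forms, a new bond across the ring. C3, C2 and the oxygen then make a ring of three atoms, and C3, C2, C5 and C6 a ring of four. C3-C6 drops to a single bond. C6-C5 rises to a double bond. C2-C5 drops to a single bond. The whole change is written `N[c:3]1o[cH:2][cH:5][c:6]1N>>N[C:3]12O[CH:2]1[CH:5]=[C:6]2N`.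

To which class does this belong, and over which reactions is that class counted?

What makes these reactions one class: C3-C2 forms, and C3-C6 and C6-C5 and C2-C5 change their bond order; one reactant molecule; the RGD1 data set, computed anew at B3LYP-D3(BJ)/def2-SVP. Nothing else is shared by rule. The numbers of the class are counted over the 39 reactions of this class from the RGD1 data set that we have computed anew, each with a path of our own that joins its two ends.

What do the energies below refer to? Throughout, energies are given in electronic energy at ωB97M-V/def2-TZVP//B3LYP-D3(BJ)/def2-SVP in the gas phase, unless something else is named, and a barrier is counted from the minimum at the reactant end of the path.

How close does the median of the others come to a member that has been set aside? Counted over those reactions, the test yields a mean absolute error of 5.7 kcal/mol for the card's own estimate of the barrier in electronic energy (the median of the other members), each member left out in turn. Beyond that, for 23% of the members the left-out estimate lies within two kcal/mol of the calculated barrier.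

Where does the class itself lie? Its anchor is a median barrier of the class of 86.2 kcal/mol in electronic energy above the minimum at the reactant end of the path. Toward the upper end of the spread stands a 90th-percentile barrier of the class of 91.3 kcal/mol.

What does the card say for the diamino compound before its own path is looked at? Set against the later result, the class card's estimate of 86.1 kcal/mol for the barrier in electronic energy above the minimum at the reactant end of the path at ωB97M-V/def2-TZVP//B3LYP-D3(BJ)/def2-SVP in the gas phase, made without this reaction, came out 2.6 kcal/mol too low.

What does the path of this reaction give by itself? The climb to the saddle point comes out as a barrier of 88.7 kcal/mol in electronic energy above the minimum at the reactant end of the path at ωB97M-V/def2-TZVP//B3LYP-D3(BJ)/def2-SVP in the gas phase. From end to end, the calculation finds a reaction energy of 57.2 kcal/mol in electronic energy between the minima at the two ends of the path at ωB97M-V/def2-TZVP//B3LYP-D3(BJ)/def2-SVP in the gas phase. On the position along the path, the saddle point is early.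

How long is the new bond while it closes? The spread of the class runs from a 10th-percentile C3-C2 length of 1.82 Å at the transition states of the class through a median C3-C2 length of 1.86 Å to a 90th-percentile C3-C2 length of 1.94 Å. For the case at hand, the class card's estimate of 1.86 Å for C3-C2 at the transition state, made without this reaction, came out 0.10 Å too short. The optimised saddle point has C3-C2 measuring 1.96 Å at the transition state.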